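Two small molecules meet here, and each carries a cyano group right on a reacting carbon: `N#C[C:3]#[N+:6][O-:4].N#C[C:1]1=[CH:8]CCC1>>N#C[C:3]1=[N:6][O:4][C@@H:8]2CCC[C@:1]12C#N`. In the open-chain partner, `N#C[C:3]#[N+:6][O-:4]`, C3 bears the cyano group and is joined by a triple bond to N6. N6 carries the formal plus charge and is bonded to O4, which carries the formal minus charge. The reacting part of this partner is therefore a chain of three atoms, with C3 and O4 at its ends. The other partner, `N#C[C:1]1=[CH:8]CCC1`, is a ring of five carbons with one double bond, C1-C8. C1 bears the second cyano group and has no hydrogen, while C8 bears one hydrogen. The other three ring atoms are methylene groups, and none of them is among the reacting atoms.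

Which end goes to which carbon? The product answers that: `N#C[C:3]1=[N:6][O:4][C@@H:8]2CCC[C@:1]12C#N`. C3-C1 and O4-C8 are the two new bonds, so the two carbons with cyano groups end up bonded to each other, and the oxygen ends up on the carbon with the hydrogen. C1-C8 drops to a single bond, and C3-N6 drops to a double bond. The formal charges are gone. A new ring runs through C3, N6, O4, C8 and C1, and it shares the C1-C8 bond with the old carbon ring. C1 now has four carbon neighbours, C8 has oxygen, hydrogen and two carbons, and both are drawn as stereocentres. Both new bonds belong to the same step, and at its saddle point the reacting atoms form a ring of five atoms. How high is the climb to that saddle point?

No structure was relaxed in a solvent: each number there rests on single points at the gas-phase geometries and is set against the gas phase; energies are electronic, at B3LYP-D3(BJ)/def2-SVP, the barrier counted from the complex of the two partners; 0.5 kcal/mol or less counts as about the same. The calculation gives this step a barrier of 15.7 kcal/mol in the gas phase. Acetonitrile leaves the barrier unchanged to the tenth of a kcal/mol in the conductor-like model and raises it by 0.4 kcal/mol in SMD: both count as about the same as in the gas phase. Toluene leaves the barrier unchanged to the tenth of a kcal/mol in the conductor-like model and raises it by 0.7 kcal/mol in SMD: the first counts as about the same as in the gas phase. In the conductor-like model the barrier comes out about the same in acetonitrile and in toluene: 0.0 kcal/mol apart. By charge is meant the IAO charge. The labelled atoms are C3, N6 and O4 of the chain and C1 and C8 of the ring: C3-C1 and O4-C8 form at them, C1-C8 drops to a single bond and C3-N6 drops to a double bond. Signs aside, the labelled atoms bear 0.20 e less charge at the transition state than at the reactant end of the path. Take 100 steps computed alike whose labelled atoms bear over 0.10 e less charge, signs aside, at the transition state: acetonitrile in the conductor-like model lowers the barrier in 31 of them, leaves it about the same in 36 and raises it in 33; this step is among the 36 with about the same barrier; in SMD acetonitrile leaves this step's barrier about the same.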